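`CC(=O)[N-:7][N+:8](C)=[CH2:2].Cl[C:5]#[CH:3]`

Bonds to watch: C2-C3, N7-C5, C2-N8 and C3-C5, all labelled in `CC(=O)[N-:7][N+:8](C)=[CH2:2].Cl[C:5]#[CH:3]>>CC(=O)[N:7]1[N:8](C)[CH2:2][CH:3]=[C:5]1Cl`. As drawn, from left to right, this step is a 1,3-dipolar cycloaddition of an azomethine imine to an alkyne.

Two bonds form in this step: C2-C3 and N7-C5. Neither is there in the reactants, which start as two separate molecules. C2-N8 is a double bond as drawn and drops to a single bond. C3-C5 is a triple bond as drawn and drops to a double bond. No bond breaks, and no atom or group leaves.

Now the partners. The azomethine imine `CC(=O)[N-:7][N+:8](C)=[CH2:2]` is an open chain with C2, N8 and N7 in a row. C2 is a methylene end, bearing two hydrogens and double-bonded to N8. N8 carries the formal positive charge and a methyl group. N7 is joined to N8, carries the formal negative charge and bears the acetyl group. The alkyne `Cl[C:5]#[CH:3]` has two carbons: C5 bears the chlorine and C3 bears a hydrogen. The two alkyne ends differ, and the labels say which end meets which atom of the chain: C3 meets the methylene end C2, and C5 meets N7, the nitrogen with the acetyl group.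

New in `CC(=O)[N:7]1[C:5](Cl)=[CH:3][CH2:2][N:8]1C` is a five-membered ring of N7, N8, C2, C3 and C5, with no formal charges left anywhere. C5 now bears the chlorine and N7, and it shares the ring's double bond with C3, while C2 is a ring methylene between N8 and C3.

The geometries come from B3LYP-D3(BJ)/def2-SVP; the barriers, electronic energies in the gas phase, count from the separated molecules. Between B3LYP/def2-SVP and B3LYP-D3(BJ)/def2-SVP this step's barrier moves by -7.2 kcal/mol: from 15.1 kcal/mol to 7.9 kcal/mol. Among the 53 steps of its class computed alike the median move is -7.6 kcal/mol; between -9.3 kcal/mol and -6.8 kcal/mol lie eight of ten: this step lies inside that span. The barrier at B3LYP/def2-SVP with the class's median added came within 1.7 kcal/mol of the barrier at B3LYP-D3(BJ)/def2-SVP in eight of ten or more of these steps: allow for as much on a next step of the class. For this step too the sum came within the allowance: 7.5 kcal/mol, 0.4 kcal/mol from its barrier at B3LYP-D3(BJ)/def2-SVP; taken as it is, the barrier at B3LYP/def2-SVP misses that at B3LYP-D3(BJ)/def2-SVP by 7.2 kcal/mol; this step is one of the 53 steps counted.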